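`CC[N+:7](=[CH2:9])[O-:8].COCC[C:5]#[CH:4]>>CC[N:7]1[CH2:9][CH:4]=[C:5](CCOC)[O:8]1` and `CC[N+:7](=[CH2:9])[O-:8].c1coc(C[C:5]#[CH:4])n1>>CC[N:7]1[CH2:9][CH:4]=[C:5](Cc2ncco2)[O:8]1`.

One class holds both reactions shown: taken from left to right as drawn, either one is a 1,3-dipolar cycloaddition of a nitrone to an alkyne.

Same in both: the reacting core. On the left-hand side of each reaction stand two molecules. One is the nitrone, identical in the two reactions, with a positive charge on N7, a negative charge on O8 and a double bond from N7 to C9. The other is a terminal alkyne, with a triple bond between the end carbon C4, which carries hydrogen, and the inner carbon C5. On the right-hand side stands one neutral molecule with a five-membered ring, running N7, C9, C4, C5, O8 and back to N7. Two new bonds appear there: C9-C4 and O8-C5. No bond is gone outright. C9-N7 drops to a single bond, and C4-C5 drops to a double bond. The changed group is two bonds away from C5, at the end of a methylene attached to C5. The methoxymethyl member carries the methoxymethyl group on that methylene, and the oxazol-2-yl member carries the oxazol-2-yl group, a five-membered ring attached through the carbon between its oxygen and nitrogen. Its position is the same on both sides: on the left-hand side C5 is the inner alkyne carbon, and on the right-hand side C5 is the ring carbon bonded to O8.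

Either member's reaction energy is a difference between the separate, relaxed molecules of the two sides: right-hand side less left-hand side; which member has the lower, that is the more negative, reaction energy is said only for differences above 1.0 kcal/mol; reactants and products keep the structures optimised at B3LYP-D3(BJ)/def2-SVP, at whichever level their energy is computed; only the level changes; the reaction energies stay electronic and in the gas phase.

Taken at B3LYP-D3(BJ)/def2-SVP, the reaction energy is -50.8 kcal/mol in the methoxymethyl member's case and -53.1 kcal/mol in the oxazol-2-yl member's; the oxazol-2-yl member's reaction energy is the lower of the two, by 2.3 kcal/mol.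

For the reaction energy at B3LYP-D3(BJ)/def2-TZVP the calculation returns -42.6 kcal/mol for the methoxymethyl member and -44.4 kcal/mol for the oxazol-2-yl member; the difference comes to 1.8 kcal/mol, and the lower value belongs to the oxazol-2-yl member.

The difference, the oxazol-2-yl member's reaction energy less the methoxymethyl member's, is itself a reaction energy: that of a formal exchange, the oxazol-2-yl member's reaction run forwards and the methoxymethyl member's run backwards.

On going from B3LYP-D3(BJ)/def2-SVP to B3LYP-D3(BJ)/def2-TZVP the reaction energy of the methoxymethyl member shifts by +8.2 kcal/mol, the one of the oxazol-2-yl member by +8.7 kcal/mol; the difference was -2.3 kcal/mol and becomes -1.8 kcal/mol: a change of 0.5 kcal/mol.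

Within the class (301 counted pairs from 307 reactions), a pair's difference changes by a median of 0.6 kcal/mol, against 7.6 kcal/mol for a reaction energy alone, both as sizes; in eight pairs out of ten the change is 1.0 kcal/mol or less; for the 193 pairs that can be ranked at B3LYP-D3(BJ)/def2-SVP, the ranking at B3LYP-D3(BJ)/def2-TZVP is the same in 177, reversed in none and too close to call in 16; this pair is part of that count.

Looking ahead to the next pair of this class, the difference at B3LYP-D3(BJ)/def2-SVP serves as the estimate at B3LYP-D3(BJ)/def2-TZVP, to within 1.0 kcal/mol eight times out of ten; in 177 of the 193 ranked pairs the lower member stays the same; one reaction energy alone shifts by 7.6 kcal/mol in the median, at least double the 0.6 kcal/mol of a difference; agreement between the two settings is counted; the accuracy of either level is a separate matter.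

This pair's own difference changes by 0.5 kcal/mol between the two settings, within the rule's 1.0 kcal/mol; at B3LYP-D3(BJ)/def2-SVP as at B3LYP-D3(BJ)/def2-TZVP, the lower reaction energy belongs to the oxazol-2-yl member.

How often such an estimate holds was counted on some computed cases of the class; for further cases it may hold less often.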